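`c1coc([C:5](=[O:3])[SiH3:1])n1`

Which groups sit on the reacting atoms? Carbon C5 carries a double bond to O3, a single bond to the silyl group at Si1, and a five-membered oxazole ring. That ring is joined through its carbon between the ring oxygen and the ring nitrogen.

What does the step do to these atoms? The reaction as drawn is `c1coc([C:5](=[O:3])[SiH3:1])n1>>c1coc([C:5][O:3][SiH3:1])n1`. As drawn, from left to right, this step is a 1,2-shift of silicon from carbon to oxygen in an acylsilane. Si1-O3 forms, Si1-C5 breaks, and C5-O3 drops to a single bond. On the right side C5 holds two bonds, one to O3 and one to the ring.

Which way should the energy go? The forecaster reasoned that the step would climb in energy. It expected the strong silicon-oxygen bond to repay much of the cost. It also expected the oxygen lone pair and the ring to help the two-bonded carbon. The forecaster concluded that the lost carbonyl pi bond would remain partly unpaid.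

And how high should the barrier be? The forecaster reasoned that silicon would readily expand its coordination while bridging C5 and O3. It expected the small silyl group to migrate easily. It pictured a late transition state, and it expected the barrier to lie somewhat above the reaction energy. The forecaster thought that the ring would lower the barrier slightly.

So how high is the saddle point? The level is ωB97M-V/def2-TZVP//B3LYP-D3(BJ)/def2-SVP in the gas phase and the energies are given in electronic energy, unless something else is named; a barrier is counted from the reactant at its lowest located minimum. The climb to the saddle point comes out as a barrier of 33.5 kcal/mol in electronic energy above the reactant at its lowest located minimum at ωB97M-V/def2-TZVP//B3LYP-D3(BJ)/def2-SVP in the gas phase. The blind forecast of 32.0 kcal/mol for the barrier in electronic energy above the reactant at its lowest located minimum at ωB97M-V/def2-TZVP//B3LYP-D3(BJ)/def2-SVP in the gas phase lies 1.5 kcal/mol under the calculated value and counts as a hit.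

Which kind of energy does that number stand for? Bare electronic energy is the first of several kinds. With zero-point energy the calculation finds a barrier of 32.9 kcal/mol in electronic energy with zero-point energy above the reactant at its lowest located minimum at ωB97M-V/def2-TZVP//B3LYP-D3(BJ)/def2-SVP in the gas phase. The enthalpy counterpart is a barrier of 32.5 kcal/mol in enthalpy above the reactant at its lowest located minimum at ωB97M-V/def2-TZVP//B3LYP-D3(BJ)/def2-SVP in the gas phase. Free energy brings a barrier of 33.0 kcal/mol in free energy (harmonic, 1 atm) above the reactant at its lowest located minimum at ωB97M-V/def2-TZVP//B3LYP-D3(BJ)/def2-SVP in the gas phase. Handling the low modes after Grimme yields a barrier of 33.2 kcal/mol in free energy (low modes after Grimme, 1 atm) above the reactant at its lowest located minimum at ωB97M-V/def2-TZVP//B3LYP-D3(BJ)/def2-SVP in the gas phase.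

What does the standard state change? For dissolved species the standard state is a fixed concentration in place of a fixed gas pressure, and every species is counted at it. The molar choice brings a barrier of 33.0 kcal/mol in free energy (harmonic, 1 M) above the reactant at its lowest located minimum at ωB97M-V/def2-TZVP//B3LYP-D3(BJ)/def2-SVP in the gas phase. With the Grimme treatment of low modes it brings a barrier of 33.2 kcal/mol in free energy (low modes after Grimme, 1 M) above the reactant at its lowest located minimum at ωB97M-V/def2-TZVP//B3LYP-D3(BJ)/def2-SVP in the gas phase.

From where does the count start? The minimum at the reactant end of the path is a starting point of its own, and it carries a barrier of 30.4 kcal/mol in electronic energy above the minimum at the reactant end of the path at ωB97M-V/def2-TZVP//B3LYP-D3(BJ)/def2-SVP in the gas phase.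

Where does the step lead? The calculation gives a reaction energy in electronic energy between the minima at the two ends of the path at ωB97M-V/def2-TZVP//B3LYP-D3(BJ)/def2-SVP in the gas phase that comes to 25.6 kcal/mol. It also returns a reaction energy in electronic energy between the minima at the two ends of the path at B3LYP-D3(BJ)/def2-SVP in the gas phase that comes to 31.8 kcal/mol. The step closes on a reaction energy in electronic energy between the separate, relaxed molecules of the two sides at ωB97M-V/def2-TZVP//B3LYP-D3(BJ)/def2-SVP in the gas phase that comes to 28.7 kcal/mol. The blind forecast of 20.0 kcal/mol for the reaction energy in electronic energy between the separate, relaxed molecules of the two sides at ωB97M-V/def2-TZVP//B3LYP-D3(BJ)/def2-SVP in the gas phase lies 8.7 kcal/mol under the calculated value.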